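Take only what is drawn: `C[C:6]([CH3:1])=[C:5](C)[CH-:8][N+:2]#[C:10]c1ccc(Cl)cc1>>C[C:6](=[CH2:1])/[C:5](C)=[CH:8]\[N:2]=[CH:10]\c1ccc(Cl)cc1`. C1 is a methyl carbon on C6, and C6 also carries a second methyl group and a double bond to C5. C5 holds another methyl group and is joined to C8, which bears the formal negative charge. C8 is bonded to N2, which bears the formal positive charge, and N2 has a triple bond to C10, the carbon that carries the para-chlorophenyl group.

As drawn, from left to right, this step is a [1,6] shift of hydrogen from a methyl group, cis to the dipole on the far carbon of the vinyl group, to the nitrile carbon of a C-vinyl nitrile ylide, giving a 2-azatriene.

What has to change? H1-C10 forms and H1-C1 breaks. In the drawing, C1-C6 rises to a double bond, C5-C8 rises to a double bond, C6-C5 drops to a single bond, and N2-C10 drops to a double bond. The structures leave several questions open. Does all this happen in a single stage, or does something lie between the two ends? Where is H1 at the saddle point? Which of its two bonds has come further? What is the climb, and where does the step end?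

Take the shape of the path to begin with: the path runs in one stage, and the saddle point has a single imaginary frequency of 966i cm-1. The position of H1 comes next. The optimised saddle point has 1.46 Å for H1-C10 and 1.28 Å for H1-C1 at the transition state. The two ends of the path supply the reference lengths, H1-C1 at 1.11 Å at the reactant end of the path and H1-C10 at 1.11 Å at the product end of the path.

How far has each bond come? For the answer, charges are IAO charges and bond orders are Wiberg bond orders in the IAO basis, at B3LYP-D3(BJ)/def2-SVP. The calculation finds H1-C10 with a bond order of 0.36 at the transition state and H1-C1 with a bond order of 0.57. Measured against the ends, H1-C10 has covered 39% of the way to its product bond order, and H1-C1 has covered 40% of the way to its product bond order. On the question of which has come further, H1-C1 and H1-C10 are about equally far along at the transition state. Where, then, does this point lie between reactant and product? The saddle point is early. The carbon chain at that point has C1-C6 with a bond order of 1.23 at the transition state, C5-C8 with a bond order of 1.27 and C6-C5 with a bond order of 1.49.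

What charge does H1 carry on its way across? The reactant end has H1 with a charge of 0.13 e at the reactant end of the path, and the saddle point has H1 with a charge of 0.12 e at the transition state.

Now the energy, and its terms need stating with care: unless the sentence names something else, read every energy as electronic energy with zero-point energy at ωB97X-D/def2-SVP on geometries from B3LYP-D3(BJ)/def2-SVP in the gas phase and every barrier as measured from the minimum at the reactant end of the path. For the climb, the calculation gives a barrier of 8.5 kcal/mol above the minimum at the reactant end of the path, in electronic energy with zero-point energy at ωB97X-D/def2-SVP//B3LYP-D3(BJ)/def2-SVP in the gas phase. Does a surrounding medium alter the climb? Going from the gas phase to the SMD (solvation model based on density) continuum model of acetonitrile at B3LYP-D3(BJ)/def2-SVP, in electronic energy, raises the barrier, counted from the reactant at its lowest located minimum, by 1.9 kcal/mol.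

Where does the step end? The two minima are separated by a reaction energy that comes to -23.3 kcal/mol between the minima at the two ends of the path, in electronic energy with zero-point energy at ωB97X-D/def2-SVP//B3LYP-D3(BJ)/def2-SVP in the gas phase.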